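The step as drawn is `COC(OC)[C@H:9]([CH:1]=[CH2:2])[N+:4](C)(C)[O-:6]>>COC(OC)/[CH:9]=[CH:1]\[CH2:2][O:6][N:4](C)C`. The step drawn here, read from left to right, is a [2,3]-Meisenheimer rearrangement of an allylic amine oxide.

In the reactant, C9 carries a hydrogen, a carbon with two methoxy groups on it, a vinyl group made up of C1 and C2, and N4. That makes C9 a stereocentre as drawn. N4 bears a formal positive charge and two methyl groups, and its remaining bond goes to O6, which bears a formal negative charge. C1 carries one hydrogen, and C2 is the methylene end of the vinyl group.

In the step, C9-N4 breaks and C2-O6 forms. C2-C1 drops to a single bond, and C1-C9 rises to a double bond. In the product, O6 stands between C2 and N4, and neither atom carries a formal charge. C2 is a methylene carbon bonded to C1 and O6. C9 and C1 each carry one hydrogen, and the new double bond is drawn cis, with C2 on the same side as the carbon bearing the two methoxy groups. C9 is no longer a stereocentre.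

The structures are the gas-phase ones throughout, and a solvent model is laid on them in single-point calculations; each barrier stands above the reactant at its lowest located minimum; the barriers told here are electronic energies, all at B3LYP-D3(BJ)/def2-SVP. From the gas phase to a conductor-like polarizable continuum model of toluene this step's barrier goes from 15.8 kcal/mol to 17.7 kcal/mol: the change of medium shifts the barrier by +1.9 kcal/mol. With 45 steps of this class counted, the same change of medium shifts the barrier by +2.4 kcal/mol in the median, and by +1.0 kcal/mol to +3.2 kcal/mol in eight of ten; this step belongs to those counted and lies within that span. If a further step of this class is in question, the barrier in the gas phase plus 2.4 kcal/mol serves as the estimate of the one in the conductor-like model of toluene, the margin being 1.4 kcal/mol (so far does the span reach from its median); the margin tells how well the one medium's barrier can stand in for the other's, nothing on the continuum model's accuracy; the margin of this class is larger than half of its median shift (1.4 kcal/mol against 2.4 kcal/mol): in eight of ten counted steps the barrier shifts the same way, by +1.0 kcal/mol at one end and +3.2 kcal/mol at the other. Worked through for this step, 15.8 kcal/mol plus 2.4 kcal/mol equals 18.2 kcal/mol; in the conductor-like model of toluene the calculation finds 17.7 kcal/mol, and that leaves 0.5 kcal/mol, inside the margin; without the 2.4 kcal/mol of the rule the gap is 1.9 kcal/mol. With the geometries unchanged, a better level, ωB97M-V/def2-TZVP, gives this step a gas-phase barrier of 26.9 kcal/mol.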